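The question is how high the barrier is and what the transition state looks like for the step `[CH2:8]=[NH+:7][CH2-:5].c1csc([C:4]#[CH:2])c1>>c1csc([C:4]2=[CH:2][CH2:8][NH:7][CH2:5]2)c1`. The forecaster could see the structures, the bonds that change and the level and medium of the calculation, and it could see no number from that calculation. The step drawn here, read from left to right, is a 1,3-dipolar cycloaddition of an azomethine ylide to an alkyne. Partner A is `[CH2:8]=[NH+:7][CH2-:5]`, which bears C5, N7 and C8, and partner B is `[CH:2]#[C:4]c1cccs1`, which bears C2 and C4. In partner A, N7 stands between C5 and C8, with the formal positive charge on N7 and the formal negative charge on C5. In partner B, C2 is the terminal alkyne carbon with its hydrogen, and C4 carries the thiophene ring. C8-C2 and C5-C4 are the new bonds. C8-N7 drops to a single bond, and C2-C4 is drawn triple in partner B and double in the product. A ring of five atoms, C2, C4, C5, N7 and C8, stands in the product.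

The forecaster expected a strongly exothermic step. It argued that the transition state should therefore lie early. Both forming bonds should still be long at that point. The forecaster judged that the two termini of the ylide were electronically equivalent. It reasoned that the alkyne should therefore dictate how the two bonds differ. It expected C8-C2 to be the more advanced bond. C5-C4 next to the thiophene ring should lag by a moderate margin. The forecaster thought the parent ylide had a very small gap between its frontier orbitals. It judged that the thiophene ring would neither greatly activate nor deactivate the alkyne. It concluded that the ylide should add to such an alkyne readily.

Turning to the calculated path, the path has a single stage, and its saddle point carries a single imaginary frequency of 271i cm-1. In the imaginary mode, C8-C2 makes up 67% of the stretching of the two forming bonds in the imaginary mode, and C5-C4 makes up 33% of the stretching of the two forming bonds in the imaginary mode. Energies come next: energies are given in enthalpy at ωB97M-V/def2-TZVP//B3LYP-D3(BJ)/def2-SVP in the gas phase and a barrier is counted from the separated molecules, unless something else is named. For the step as a whole, the calculation arrives at a reaction energy of -84.4 kcal/mol at ωB97M-V/def2-TZVP//B3LYP-D3(BJ)/def2-SVP in the gas phase, in enthalpy, between the separate, relaxed molecules of the two sides. Climbing to the saddle point takes a barrier of 2.1 kcal/mol at ωB97M-V/def2-TZVP//B3LYP-D3(BJ)/def2-SVP in the gas phase, in enthalpy, above the separated molecules. The blind forecast of 6.5 kcal/mol for the barrier in enthalpy above the separated molecules at ωB97M-V/def2-TZVP//B3LYP-D3(BJ)/def2-SVP in the gas phase came out 4.4 kcal/mol too high.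

What do the partners bring to that climb? Partner A offers the HOMO of partner A at -4.3 eV at B3LYP-D3(BJ)/def2-SVP and partner B offers the LUMO of partner B at -1.3 eV at B3LYP-D3(BJ)/def2-SVP. The gap from the HOMO of partner A to the LUMO of partner B at B3LYP-D3(BJ)/def2-SVP, 3.1 eV, is smaller than the gap from the HOMO of partner B to the LUMO of partner A at B3LYP-D3(BJ)/def2-SVP, 6.3 eV. Reshaping the partners has its price too: the electronic distortion energy of partner A at B3LYP-D3(BJ)/def2-SVP in the gas phase, 3.9 kcal/mol, is smaller than that of partner B, 5.0 kcal/mol. Once distorted, the two partners meet with an electronic interaction energy of -10.4 kcal/mol between the two distorted partners at the transition state at B3LYP-D3(BJ)/def2-SVP in the gas phase.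

Now the geometry of the saddle point. The optimised structure has a C8-C2 distance of 2.43 Å at the transition state. The forecast of 2.22 Å for C8-C2 came out 0.21 Å too short. The other forming bond comes in with a C5-C4 distance of 2.64 Å. The forecast of 2.42 Å for C5-C4 came out 0.22 Å too short. The product end of the path has a C8-C2 distance of 1.51 Å at the product end of the path and a C5-C4 distance of 1.52 Å.

Next, bond orders and charges: the charges are IAO charges and the bond orders are of Wiberg's kind, in the IAO basis, at B3LYP-D3(BJ)/def2-SVP. The saddle point has a bond order of 0.23 for C8-C2 at the transition state and a bond order of 0.15 for C5-C4. The bonds inside the partners stand at a bond order of 1.33 for C8-N7, a bond order of 2.57 for C2-C4 and a bond order of 1.40 for N7-C5. Charge passes between the partners as well: partner A has given up 0.17 e of charge at the transition state, and partner B has taken up 0.17 e of charge at the transition state. On partner A, C8 bears a charge of -0.38 e on C8 at the reactant end of the path and then a charge of -0.30 e on C8 at the transition state. C5 bears a charge of -0.35 e on C5 at the reactant end of the path and then a charge of -0.29 e on C5 at the transition state.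

How far have the forming bonds come at the saddle point? In terms of progress, C8-C2 has made 20% of its change in bond order, and C5-C4 has made 14% of its change in bond order. The two forming bonds have made 17% of their change in bond order on average. The blind forecast that the transition state would be early holds: this is an early transition state.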